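How far along its path does the saddle point of this step lie, and how does that compare with others of its kind?

Stand at the reactant end of the path, where every bond is still as the reactant draws it. The whole step, with its reacting atoms labelled, is `O=[S:9]1(=O)[CH2:2][CH:3]=[CH:4][C@H:5]1Br>>O=[S:9]=O.Br/[CH:5]=[CH:4]\[CH:3]=[CH2:2]`. As drawn, from left to right, this step is a cheletropic loss of sulfur dioxide from a 3-sulfolene to a diene.

The reactant, `O=[S:9]1(=O)[CH2:2][CH:3]=[CH:4][C@H:5]1Br`, is a ring of five atoms: S9, C2, C3, C4 and C5, in that order around the ring. S9 carries two oxygens, each doubly bonded, and it is joined to two ring carbons, C2 and C5. C2 is a methylene carbon with two hydrogens. C3 and C4 each carry one hydrogen, and they share the one carbon-carbon double bond of the ring. C5 carries one hydrogen and one bromine, and it is a stereocentre as drawn. So the two carbons on sulfur differ: C2 bears hydrogens alone, while C5 bears the bromine. That bromine sits on a reacting atom, and C5 stands between S9 and C4.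

Now read the other side of the arrow, where two molecules stand. The first, `O=[S:9]=O`, is sulfur dioxide: S9 with its two oxygens, bonded to no carbon. The second, `Br/[CH:5]=[CH:4]\[CH:3]=[CH2:2]`, is the diene, a chain of four carbons running C2, C3, C4, C5, with a methylene end at C2 and the bromine on C5 at the other end.

Lay the two sides over each other, atom by atom. C2-S9 breaks. C5-S9 breaks. These two bonds share S9, and their carbon ends, C2 and C5, are the two ends of the chain of four carbons. No pair of atoms that stood apart in the reactant becomes bonded. Three bonds change their order instead. C2-C3 rises to a double bond. C4-C5 rises to a double bond. C3-C4 drops to a single bond. The bromine stays on C5, and the oxygens stay on S9. The path was followed from the saddle point down to the reactant at one end and to the two products at the other.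

At B3LYP-D3(BJ)/def2-SVP in the gas phase: electronic energies, counted from the minimum at the reactant end of the path; a bond's progress is the share made of its change in Wiberg bond order between the path's two ends. The step has a barrier of 21.6 kcal/mol and a reaction energy of -0.5 kcal/mol. At the saddle point C2-S9 measures 2.31 Å (bond order 0.35) and C5-S9 measures 2.38 Å (bond order 0.31). On the mean the two breaking bonds have come 55% of their way at the saddle point; the 408 steps of its class computed alike show a median of 54%, eight of ten between 50% and 58%: this step lies inside that span. Of these steps the half with a reaction energy of +1.1 kcal/mol or under has its saddle points at a median of 54%, the other half at 55%: within a point of each other: in this class the two halves do not part; this step is of the half with the lower reaction energies. Its class beside two others computed alike, in the order of their median reaction energies; each gives that median and the median of how far the bonds have come at the saddle points: a retro-Diels-Alder loss of dinitrogen from a 3,6-dihydropyridazine to a diene, 274 steps: -31.5 kcal/mol, 38%; a 6 pi electrocyclic ring closure, 174 steps: -22.7 kcal/mol, 40%; this step's class, 408 steps: +1.1 kcal/mol, 54%. On a next step of this step's class allow for 4 points to either side of the class's median: eight of ten or more of its steps lie within that. On the same geometries the more reliable ωB97M-V/def2-TZVP gives this step a barrier of 36.2 kcal/mol. For steps of this kind ωB97M-V/def2-TZVP puts the reaction energy about 13 kcal/mol higher than B3LYP-D3(BJ)/def2-SVP does, which would make it about +12 kcal/mol for this step. In electronic energy the step is therefore uphill, not downhill. At ωB97M-V/def2-TZVP the median reaction energy for this step's class would be about +14 kcal/mol in place of +1.1 kcal/mol.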